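`CCCc1ccc[c:9]([C:5](=O)[N:6]=[N+:3]=[N-:7])c1`

Look at the end of this molecule that carries the nitrogens, and start with what stands around the reacting atoms. C5 is a carbonyl carbon: it holds its oxygen by a double bond, and it is joined to the ring carbon C9 on one side and to N6 on the other. N6 opens a chain of three nitrogens, N6, N3 and N7, drawn with a plus charge on the middle atom N3 and a minus charge on the end atom N7. C9 belongs to a benzene ring, and the two ring carbons beside it carry hydrogen. A propyl chain sits on that ring, meta to C9. So the reactant is an acyl azide. Here is the step as drawn, with the reactant on the left and the two products on the right: `CCCc1ccc[c:9]([C:5](=O)[N:6]=[N+:3]=[N-:7])c1>>CCCc1ccc[c:9]([N:6]=[C:5]=O)c1.[N:3]#[N:7]`.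

The step drawn here, read from left to right, is a Curtius rearrangement.

Which bonds change? Start at the ring. C9-C5 breaks, and C9-N6 forms as a new bond, so the ring carbon C9 now bears nitrogen where it bore the carbonyl carbon. What happens in the nitrogen chain? N6-N3 breaks, which splits the chain: N6 stays with the organic part, and N3 and N7 leave as a molecule of their own. C5-N6, single in the reactant, rises to a double bond. N3-N7, drawn double in the reactant, becomes a triple bond.

And what is new in the products? The larger one is an isocyanate: the ring now bears a nitrogen, N6, and C5 holds two double bonds, one to N6 and one to its oxygen. The other is neutral dinitrogen, with the formal charges of N3 and N7 gone. The propyl chain and the remaining ring atoms are drawn unchanged.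

Counted from the reactant at its lowest located minimum; in this class one molecule passes through the saddle point; all at B3LYP-D3(BJ)/def2-SVP, geometries and harmonic frequencies too, as an ideal gas at 298.15 K and 1 atm.

The Gibbs free energy of activation is the electronic barrier plus the changes in zero-point energy and thermal enthalpy, plus the entropy term, which is minus the temperature times the change in entropy.

41.0 kcal/mol in electronic energy, 35.7 kcal/mol in free energy: a correction of -5.3 kcal/mol.

By itself the entropy term is -2.6 kcal/mol: on one molecule's way to the saddle point, translation and nearly all rotation stay as they were.

220 reactions counted for the class: a median correction of -3.6 kcal/mol, four in five between -4.9 kcal/mol and -3.1 kcal/mol; here it lies under that range.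

What to try on a further reaction of the class: take off 3.6 kcal/mol, allow a margin of 1.3 kcal/mol; at least four cases in five stayed inside that.

What the median correction gives here, 37.4 kcal/mol, misses the computed 35.7 kcal/mol by 1.7 kcal/mol: outside the margin.

How often such an estimate holds was counted on some computed cases of the class; for further cases it may hold less often.

B3LYP-D3(BJ)/def2-SVP puts this step's electronic barrier too high: on the same geometries ωB97M-V/def2-TZVP gives 31.9 kcal/mol.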